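`Fc1ccc([C:8]#[N+:5][O-:4])cc1.C[C:7](F)=[CH2:2]>>C[C@:7]1(F)[C:8](c2ccc(F)cc2)=[N:5][O:4][CH2:2]1`

`Clc1ccccc1[C:8]#[N+:5][O-:4].C[C:7](F)=[CH2:2]>>C[C@@:7]1(F)[C:8](c2ccccc2Cl)=[N:5][O:4][CH2:2]1`

Taken from left to right as drawn, the one reaction is a 1,3-dipolar cycloaddition of a nitrile oxide to an alkene and so is the other.

The single change from one reaction to the other is the aryl group on C8: a 4-fluorophenyl group in the 4-fluorophenyl member, a 2-chlorophenyl group in the 2-chlorophenyl member. The left-hand side of each reaction holds two separate molecules. One is the nitrile oxide, with C8 triply bonded to N5, a positive charge on N5 and a negative charge on O4. The other is the alkene, whose C7 carries fluorine and a methyl group and is double-bonded to the methylene carbon C2. The right-hand side holds one molecule with a ring of five atoms: C8, N5, O4, C2 and C7. Two bonds are new, C8-C7 and O4-C2. C7-C2 drops to a single bond, C8-N5 is a double bond on the right-hand side, and the charges on N5 and O4 are gone. The changed group stands directly on C8 on both sides, an atom whose bonds change; on the right-hand side it hangs off the new ring there, next to C7. Within that group the fluorine stands para to C8 and the chlorine ortho to it, both away from the atoms whose bonds change.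

Lower means further towards the negative; at 1.0 kcal/mol or less apart, two reaction energies are too close to call; reactants and products keep their gas-phase structures, and the solvent model is applied to these in a single-point calculation; one definition serves both members: right-hand side less left-hand side, taken between the separate, relaxed molecules of the two sides; what is compared throughout is the electronic reaction energy at B3LYP-D3(BJ)/def2-SVP.

For the reaction energy in the gas phase the calculation returns -40.3 kcal/mol for the 4-fluorophenyl member and -37.5 kcal/mol for the 2-chlorophenyl member; the two differ by 2.8 kcal/mol, with the 4-fluorophenyl member the lower.

The reaction energies in a conductor-like polarizable continuum model of toluene are -40.2 kcal/mol (the 4-fluorophenyl member) and -37.9 kcal/mol (the 2-chlorophenyl member); the difference comes to 2.3 kcal/mol, and the lower value belongs to the 4-fluorophenyl member.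

On paper, the 2-chlorophenyl member's reaction forwards and the 4-fluorophenyl member's backwards add up to an exchange, whose energy is the 2-chlorophenyl member's reaction energy less the 4-fluorophenyl member's.

Between the gas phase and the conductor-like model of toluene the shifts in reaction energy are +0.1 kcal/mol for the 4-fluorophenyl member, -0.4 kcal/mol for the 2-chlorophenyl member; the difference reads +2.8 kcal/mol in the gas phase and +2.3 kcal/mol in the conductor-like model of toluene and so changes by 0.5 kcal/mol.

For this class the count runs over 865 pairs, which draw on 961 reactions: the median sizes are 0.4 kcal/mol for the shift of a reaction energy and 0.3 kcal/mol for the change of a difference; in eight pairs out of ten the change stays at 0.7 kcal/mol or less; for the 624 pairs that can be ranked in the gas phase, the ranking in the conductor-like model of toluene is the same in 589, reversed in none and too close to call in 35; this pair was itself counted.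

In the case of one more pair from this class, take the difference in the conductor-like model of toluene to be its value in the gas phase: within 0.7 kcal/mol of that value eight times out of ten; of the 624 ranked pairs the ranking survives in 589; single reaction energies are shifted more, but less than twice as much: 0.4 kcal/mol against 0.3 kcal/mol in the median; agreement between the two settings is counted; the accuracy of the continuum model is a separate matter.

The rule, applied to this pair, misses by 0.5 kcal/mol, within the 0.7 kcal/mol allowed; the 4-fluorophenyl member stays the lower member, in the gas phase and in the conductor-like model of toluene.

How often such an estimate holds was counted on some computed cases of the class; for further cases it may hold less often.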